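`Cl/[CH:9]=[CH:5]/[CH:2]=[CH2:7].N#C/[CH:3]=[CH:4]\C#N`

Let us start with the ring of six atoms in which the bonds change at the saddle point: C7, C2, C5, C9, C4 and C3. We draw the two molecules side by side. The diene is `Cl/[CH:9]=[CH:5]/[CH:2]=[CH2:7]`, with chlorine on C9 and a methylene end at C7. Its partner is `N#C/[CH:3]=[CH:4]\C#N`, with one cyano group on C3 and one on C4. The product is `N#C[C@H:3]1[CH2:7][CH:2]=[CH:5][C@H:9](Cl)[C@H:4]1C#N`.

Now we read the changes off the drawings. C7-C3 forms and C9-C4 forms, so a carbocycle closes. C2-C5 rises to a double bond. C7-C2 drops to a single bond, C5-C9 drops to a single bond, and C3-C4 drops to a single bond. The located saddle point is the exo one.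

Before we write any energy on the board, we fix our convention: the level is B3LYP-D3(BJ)/def2-SVP in the gas phase and the energies are given in electronic energy, unless something else is named; a barrier is counted from the separated molecules. The saddle point and the minima on both sides were optimised there, and every other level we name is a single point on those structures.

How high is the climb from the two separated molecules? At the geometry's own level the calculation gives a barrier in electronic energy above the separated molecules at B3LYP-D3(BJ)/def2-SVP in the gas phase that comes to 12.2 kcal/mol. What does the step return once the ring is closed? We find a reaction energy of -45.4 kcal/mol in electronic energy between the separate, relaxed molecules of the two sides at B3LYP-D3(BJ)/def2-SVP in the gas phase.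

What do the other two levels say of the same saddle point? We take the one with the compact basis set next. Here the result is a barrier in electronic energy above the separated molecules at M06-2X/6-31G(d)//B3LYP-D3(BJ)/def2-SVP in the gas phase that comes to 14.6 kcal/mol. Set against our starting number, going from B3LYP-D3(BJ)/def2-SVP to M06-2X/6-31G(d)//B3LYP-D3(BJ)/def2-SVP, in electronic energy in the gas phase, raises the barrier, counted from the separated molecules, by 2.4 kcal/mol. For the whole step this level has a reaction energy of -51.5 kcal/mol in electronic energy between the separate, relaxed molecules of the two sides at M06-2X/6-31G(d)//B3LYP-D3(BJ)/def2-SVP in the gas phase.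

Then we keep that name and change the basis set. The computed value is a barrier in electronic energy above the separated molecules at M06-2X/6-311+G(d,p)//B3LYP-D3(BJ)/def2-SVP in the gas phase that comes to 15.0 kcal/mol. The step as a whole comes with a reaction energy of -49.6 kcal/mol in electronic energy between the separate, relaxed molecules of the two sides at M06-2X/6-311+G(d,p)//B3LYP-D3(BJ)/def2-SVP in the gas phase. Against the geometry's own level, going from B3LYP-D3(BJ)/def2-SVP to M06-2X/6-311+G(d,p)//B3LYP-D3(BJ)/def2-SVP, in electronic energy in the gas phase, raises the barrier, counted from the separated molecules, by 2.8 kcal/mol.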